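Trust only what the drawing shows, and the drawing is this: `CC(=O)/[CH:6]=[N+:3](\C)[CH2-:7].C/[CH:4]=[CH:1]/C=O>>CC(=O)[C@H:6]1[N:3](C)[CH2:7][C@H:1](C=O)[C@H:4]1C`. In the left-hand partner, C6 carries an acetyl group and N3 carries a methyl group and the formal positive charge, while C7, the methylene end on the other side of N3, carries the formal negative charge. In the second partner, C4 carries a methyl group, C1 carries a formyl group, and a double bond joins C4 to C1. Check the pairing against the labels: on the right, C6 is bonded to C4 and C7 to C1, so the carbon with the acetyl group meets the carbon with the methyl group, and the methylene end meets the carbon with the formyl group. Two bonds form, C6-C4 and C7-C1, and C4-C1 and C6-N3 each drop to a single bond. The product as drawn holds a five-membered ring with one nitrogen, and the acetyl, methyl and formyl groups stand on three neighbouring ring carbons.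

As drawn, from left to right, this step is a 1,3-dipolar cycloaddition of an azomethine ylide to an alkene.

The transition state of this path is exo. The drawing is silent on timing: both new bonds appear on the right with nothing to mark which forms when, and it gives no height for any barrier.

Two conventions before any number. Unless the sentence names something else, read every energy as electronic energy at B3LYP-D3(BJ)/def2-SVP in the gas phase and every barrier as measured from the complex of the two partners. The bond orders are of Wiberg's kind, in the IAO basis and the charges are IAO charges.

Take C6 and C4, then C7 and C1: how far apart do they stand at the opening of the stretch? Once 1% of the stretch of the path in which the bonds change lies behind, the electronic energy at B3LYP-D3(BJ)/def2-SVP in the gas phase has come to 1.5 kcal/mol above the complex of the two partners; C6-C4 measures 2.74 Å (bond order 0.09), C7-C1 measures 2.96 Å (0.05).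

Where on the way does the transition state lie? 42% of the stretch of the path in which the bonds change lies before the transition state. And how high is it? The calculation gives the transition state a barrier of 5.6 kcal/mol in electronic energy above the complex of the two partners at B3LYP-D3(BJ)/def2-SVP in the gas phase. Beside it stands a barrier of 5.5 kcal/mol in electronic energy above the complex of the two partners at ωB97M-V/def2-TZVP//B3LYP-D3(BJ)/def2-SVP in the gas phase.

How far have the two forming bonds come at that point? At the transition state the two forming bonds stand, on average, at 32% of their change in bond order; under 40% counts as early and over 60% as late, so it is early; the per cent of the stretch measures something else, the place on the way. Which of C6-C4 and C7-C1 has come further there? At the transition state, C6-C4 is further along than C7-C1.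

Past the transition state, how do C6-C4 and C7-C1 stand? Once 51% of the stretch of the path in which the bonds change lies behind, the electronic energy at B3LYP-D3(BJ)/def2-SVP in the gas phase has come to 4.6 kcal/mol above the complex of the two partners; C6-C4 measures 2.01 Å (bond order 0.56), C7-C1 measures 2.45 Å (0.31). The path goes on beyond the point at 51% of that stretch: the energy there is still 34.7 kcal/mol above the minimum at the product end of the path. The whole step carries a -30.1 kcal/mol reaction energy in electronic energy between the minima at the two ends of the path at B3LYP-D3(BJ)/def2-SVP in the gas phase.

Do C6-C4 and C7-C1 change together, or one after the other? Along the path C7-C1 lags behind C6-C4. The path runs in one stage. And where does each bond reach the middle of its change? C6-C4 reaches half of its change at 47% of the stretch of the path in which the bonds change, and C7-C1 reaches half of its change at 68% of that stretch. For steps of this kind the more reliable ωB97M-V/def2-TZVP puts the reaction energy about 9 kcal/mol lower than B3LYP-D3(BJ)/def2-SVP does, which would make it about -39 kcal/mol for this step.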